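Which bonds change in the step `C([C@@H]([OH:8])Cc1ccc(OC)cc1)C(CCc1ccccc1)=O.c1n(cc[n+:1]1[C:4](=O)C)C.CC(C)C(=O)[O-:5]>>C[C:4](=O)[O:8][C@@H](Cc1ccc(OC)cc1)CC(=O)CCc1ccccc1.[OH:5]C(C(C)C)=O.c1cn(c[n:1]1)C`, what does its transition state look like, and how high is its barrier?

In the substrate, the hydroxyl oxygen O8 carries H8 and sits on a secondary carbon. That carbon also bears a methoxy-substituted benzyl group and a methylene group joined to the ketone carbonyl. In the acetyl methylimidazolium, the acetyl carbon C4 carries a methyl group and a carbonyl oxygen and is bonded to N1 of the ring, where the positive charge is drawn. In the isobutyrate, O5 carries the negative charge. At the acetyl carbon, O8-C4 forms and C4-N1 breaks. At the hydrogen, O8-H8 breaks and H8-O5 forms.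

What happens here is an acyl transfer from an acyl imidazolium ion to an alcohol, with a carboxylate taking the proton.

The forecaster had the drawings, the changing bonds, the method and the questions, but no number. The forecaster reasoned that the acyl imidazolium would be a very strong electrophile with an excellent neutral leaving group. The forecaster pictured the reactants as a tightly bound ion pair, and it thought that this attraction would stabilise them and add to the barrier. It reasoned that the neutralised charges should make the step strongly downhill, and that this should limit the barrier.

For the geometry, the forecaster reasoned that a neutral alcohol would be a poor nucleophile unless it lost its proton as it attacked. The forecaster judged the carboxylate a much weaker base than an alkoxide. It concluded that the proton should stay partly on O8 until O8 had bonded substantially to C4. The forecaster expected a partly formed O8-C4 bond, longer than a tetrahedral carbon-oxygen single bond. It also expected a clearly stretched O8-H8 bond, with the proton shared but somewhat closer to O8.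

Now the transition state. The reactant side has C4-N1 measuring 1.46 Å at the path's reactant end and an O8-H8 distance of 0.99 Å at the path's start. The optimised saddle point has 1.82 Å for O8-C4 and 1.20 Å for H8-O5 and 1.53 Å for C4-N1 and 1.22 Å for O8-H8. On the distance to the acetyl carbon, the guess of 1.70 Å for O8-C4 turned out 0.12 Å too short. The guess of 1.20 Å for O8-H8 came out 0.02 Å too short. The product side has an O8-C4 length of 1.35 Å at the path's product end and an H8-O5 distance of 0.98 Å at the path's product end.

GFN2-xTB gave the Wiberg bond orders. At O8, the saddle point shows a bond order of 0.45 for O8-C4 in the transition state and a bond order of 0.39 for O8-H8. The remaining two bonds show a bond order of 0.80 for C4-N1 and a bond order of 0.43 for H8-O5.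

That leaves the energy. The neural network potential OrbMol v2 supplied structures and energies. The potential imitates ωB97M-V/def2-TZVPD. Every electronic energy holds a correction from a small network taught on related steps at the potential's target DFT level. Barriers count from the reactant-side minimum, in gas-phase electronic energy; in that minimum the molecules form a single complex. This step has a 12.5 kcal/mol barrier. The blind forecast of 12.0 kcal/mol for the barrier ended up 0.5 kcal/mol too low. For the whole step, the computation returns an energy of reaction of -17.5 kcal/mol, between the minima at either end, where the products stay together as one complex. The start is one located arrangement of the partners, in one conformer, which need not be the lowest. The electronic energies hold no zero-point energy, and a hydrogen moves in this step. Not drawn is a hydrogen bond at the end, from the former H8 to N1. At the end of this path the imidazole has left the carbon; a shallow tetrahedral adduct on the way is not ruled out at the reference level.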